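`C1CC[C@@H](C(O)=O)CN1CC=C=[CH:2][c:8]1ccc[cH:4][c:7]1-[c:6]1[c:3](ccc[cH:9]1)-[c:5]1ccccc1`
`[cH:15]1[c:19]([c:13](ccc1Cl)[O:16]Cc1ccccc1)-[c:14]1[n:11](cn[cH:17]1)-[c:18]1cc(ccc1)C(O)=O`

The moving part is a single bond joining two aromatic rings: C7-C6 in `C1CC[C@@H](C(O)=O)CN1CC=C=[CH:2][c:8]1ccc[cH:4][c:7]1-[c:6]1[c:3](ccc[cH:9]1)-[c:5]1ccccc1`, case A, and C14-C19 in `[cH:15]1[c:19]([c:13](ccc1Cl)[O:16]Cc1ccccc1)-[c:14]1[n:11](cn[cH:17]1)-[c:18]1cc(ccc1)C(O)=O`, case B. Each shows the passage of two joined aromatic rings through a common plane. In the first drawing this bond links two benzene rings, whereas in the second it links a five-membered imidazole ring to a benzene ring. OrbMol v2 (a neural network potential) yielded both geometries and energies. The drawings share one pattern at the moving part: each ring has, beside the bond, one position holding hydrogen and one holding a substituent. They part in the size of one ring and in the atoms beside the bond, where the second drawing brings in ring nitrogen and oxygen.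

In the first drawing, C2 ends a chain of three carbons joined by two adjacent double bonds, and a methylene group links this chain to the nitrogen of a piperidine ring carrying a carboxylic acid. C5 belongs to a phenyl ring. Next to the axis of case A, C4 bears a hydrogen, C8 bears an alkene or imine carbon, C9 bears a hydrogen and C3 bears an aryl ring. At the saddle point C8 of case A faces C9 and C4 faces C3. The angle between the two ring planes of case A goes from about 65° before the turn to 1° at the saddle and to about 65° after the turn. On the edge where C8 of case A faces C9, the closest contact at the saddle point is H2···H9 at 2.02 Å. A turn about C2-C8 of case A comes with the motion, and the group joined through C3-C5 of case A turns as well. The scale is gas-phase electronic energy, from the starting form. The turn takes a climb of 18.2 kcal/mol to the saddle point for case A. A single starting conformer stands behind each barrier. The end of case A lies at 0.4 kcal/mol against the start, which counts as level. The potential approximates ωB97M-V in def2-TZVPD.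

In the second drawing, C18 belongs to a benzoic acid ring, with the carboxyl group meta to N11. O16 carries a benzyl group, and a chlorine sits on the ring carbon bonded to C15. Next to the axis of case B, C17 bears a hydrogen, N11 bears an aryl ring, C15 bears a hydrogen and C13 bears an ether oxygen. Going through the plane brings N11 of case B past C15 and C17 past C13. Before the turn the twist about C14-C19 of case B is about 45°, at the transition state 1°, after the turn about 45°. At the saddle point, where N11 of case B meets C15, C18···H15 is down to 2.26 Å. C18-N11 of case B turns as well on the way, and a turn about C13-O16 of case B comes with the motion. The motion costs a climb of 7.4 kcal/mol to the saddle point for case B. The second minimum of case B sits 3.4 kcal/mol above the first. Each molecule has one computed saddle point here, and others may exist. The two energy profiles can now be set side by side. Case A has the higher barrier, 10.8 kcal/mol above that of case B. Away from the moving part, the drawings carry unlike groups: a piperidine acid on an allene chain in one, and a benzoic acid and a benzyl ether in the other. These are different molecules, so a gap in barrier need not come from the axis alone.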